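`Fc1ccc([N:4]=[N+:9]=[N-:1])cc1.C[C:5]#[CH:8]`

The question is what happens to the barrier of an azide-alkyne cycloaddition, and to its transition state, when the methyl group on C5 is exchanged for an ethoxy group. In the methyl member the reaction is drawn as `Fc1ccc([N:4]=[N+:9]=[N-:1])cc1.C[C:5]#[CH:8]>>C[c:5]1[n:4](-c2ccc(F)cc2)[n:9][n:1][cH:8]1`. The azide `[N-:1]=[N+:9]=[N:4]c1ccc(F)cc1` carries a para-fluorophenyl ring on N4, and N1 is its terminal nitrogen. The alkyne `[CH:8]#[C:5]C` has a methyl group on C5 and a hydrogen on C8. The ethoxy member shares the azide and uses the alkyne `[CH:8]#[C:5]OCC`, with the ethoxy oxygen bound directly to C5. Two bonds form, N4-C5 and N1-C8. The varied group sits on C5, one of the atoms that gains a bond, and the product ring carries it beside the aryl-bearing N4.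

From these structures the forecaster reasoned that the oxygen lone pair would push electron density into the triple bond. That push should polarize the bond, with nucleophilic character on C8 and a carbocation-like C5. The forecaster argued that the azide end N1 would accept electron density from C8. It reasoned that N4 would pair with the electron-poor C5 and that the oxygen would stabilize the positive charge developing there. The methyl group was thought to be only a weak donor, so the forecaster expected no comparable polarization. The forecaster concluded that the ethoxy member would have the lower barrier, and it guessed the size of the gap as well.

What follows is electronic energy at ωB97M-V/def2-TZVP on geometries from B3LYP-D3(BJ)/def2-SVP in the gas phase, with each barrier counted from the separated molecules, wherever nothing else is named. On the direction of the effect, the blind forecast that the ethoxy member would have the lower barrier holds: the barrier in electronic energy above the separated molecules at ωB97M-V/def2-TZVP//B3LYP-D3(BJ)/def2-SVP in the gas phase for the methyl member, 20.3 kcal/mol, is higher than that for the ethoxy member, 18.5 kcal/mol. The blind forecast of 3.0 kcal/mol for the gap by which the ethoxy member would lie below the other, both barriers taken in electronic energy above the separated molecules at ωB97M-V/def2-TZVP//B3LYP-D3(BJ)/def2-SVP in the gas phase, came out 1.2 kcal/mol too large, which counts as a hit. Across the pair, the barrier in electronic energy above the separated molecules at ωB97M-V/def2-TZVP//B3LYP-D3(BJ)/def2-SVP in the gas phase of the ethoxy member lies 1.8 kcal/mol below that of the methyl member. For comparison, the barrier in electronic energy above the separated molecules at B3LYP-D3(BJ)/def2-SVP in the gas phase for the methyl member, 14.3 kcal/mol, is higher than that for the ethoxy member, 12.6 kcal/mol.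

Now the transition states. In each member the reacting atoms form a ring of five atoms. Charges are IAO charges and bond orders are Wiberg bond orders in the IAO basis, at B3LYP-D3(BJ)/def2-SVP. The transition state is early in both members. The varied group stands on C5, and the bond to ask about is N4-C5, then N1-C8 at the other end of the alkyne. The two members are about the same in the share of its change in bond order that N4-C5 has made, the share of its change in bond order that N1-C8 has made and the charge on N1, all at the transition state. N1-C8 and N4-C5 are about equally far along at the transition state of the ethoxy member.

The step ends in the ring `Cc1cnnn1-c1ccc(F)cc1` for the methyl member and `CCOc1cnnn1-c1ccc(F)cc1` for the ethoxy member. The reaction energy in electronic energy between the separate, relaxed molecules of the two sides at ωB97M-V/def2-TZVP//B3LYP-D3(BJ)/def2-SVP in the gas phase for the ethoxy member, -78.1 kcal/mol, is lower than that for the methyl member, -70.7 kcal/mol.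

The charges on the atoms of the new bonds come now, beginning at C5, which holds the varied group. The charge on C5 at the transition state of the ethoxy member, 0.18 e, is more positive than that at the transition state of the methyl member, 0.02 e. At N4, the charge on N4 at the transition state of the methyl member, -0.20 e, is more negative than that at the transition state of the ethoxy member, -0.17 e. At C8, the charge on C8 at the transition state of the methyl member, -0.23 e, is more positive than that at the transition state of the ethoxy member, -0.33 e.

Does the charge on C8 go along with the barrier here?

In this pair the lower barrier in electronic energy above the separated molecules at ωB97M-V/def2-TZVP//B3LYP-D3(BJ)/def2-SVP in the gas phase goes with the more negative charge on C8 at the transition state.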